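The bonds to be made and broken carry the atom labels of `COC(OC)[C:7](=[CH2:5])[N-:2][N+:4]#[C:6]c1ccccc1>>COC(OC)[C:7]1=[N:2][N:4]=[C:6](c2ccccc2)[CH2:5]1`. As drawn, from left to right, this step is a 1,5-electrocyclisation of an N-vinyl nitrile imine. The reactant is an open chain with two charged nitrogen atoms side by side. C7 carries three substituents: a dimethoxymethyl group, N2, and the terminal methylene carbon C5, to which it is doubly bonded. N2 bears the formal negative charge and is singly bonded to both C7 and N4. N4 bears the formal positive charge and is triply bonded to C6, and C6 also carries the phenyl ring. The chain of reacting atoms runs C5, C7, N2, N4, C6, with C5 and C6 at its two ends. The one bond to be made joins these ends: C6-C5 forms. No drawn bond breaks outright. Three drawn bonds change their order: C7-C5 drops to a single bond, N2-C7 rises to a double bond, and C6-N4 passes from a triple bond to a double bond. N2-N4 is drawn as a single bond on both sides of the arrow. The dimethoxymethyl group on C7 and the phenyl ring on C6 stand outside the chain of reacting atoms, and none of their bonds is among those that change. New in the product is a five-membered ring, closed by C6-C5 and carrying no formal charge. C5 is now a ring methylene, and C6 and C7 each bear a carbon-nitrogen double bond. Both barriers count from the reactant at its lowest located minimum, at B3LYP-D3(BJ)/def2-SVP in the gas phase, with geometries and harmonic frequencies of that level; in this class one molecule passes through the saddle point. Added here is the change in zero-point energy, the energy that a molecule's vibrations keep even at absolute zero. 17.5 kcal/mol in electronic energy, 16.8 kcal/mol with zero-point energy: a correction of -0.7 kcal/mol. Over 99 counted reactions of the class: a median of -0.7 kcal/mol, -0.8 kcal/mol to -0.5 kcal/mol for four in five. For a further reaction of the class: its electronic barrier less 0.7 kcal/mol, margin 0.2 kcal/mol: enough in at least four of five counted reactions. 17.5 kcal/mol less 0.7 kcal/mol leaves 16.8 kcal/mol; computed: 16.8 kcal/mol; the gap, 0.0 kcal/mol, lies inside the margin.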